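`C#[C:9][C:4](=O)C(C)(C)O.[CH2:1]=[CH2:8]`

Two bonds have to form, C8-C4 and C1-C9, and one has to break, C4-C9, while C8-C1 drops to a single bond. Read from the drawn structures, the ethynyl group of the ketone `C#[C:9][C:4](=O)C(C)(C)O` leaves the carbonyl carbon C4 and ends up on C1, and C4 ends up on C8, so the two carbons of `[CH2:1]=[CH2:8]` are inserted between them to give `C#[C:9][CH2:1][CH2:8][C:4](=O)C(C)(C)O`. The tertiary hydroxy group stays as drawn. At the saddle point, the reacting atoms C1, C8, C4 and C9 form a ring of four atoms.

This saddle point and the minima on both sides were optimised at B3LYP-D3(BJ)/def2-SVP; each other level discussed here is a single point on those geometries. Two questions are open. How high is the barrier to this insertion, and by how much does the number differ from one level to another? Energies are given in electronic energy at B3LYP-D3(BJ)/def2-SVP in the gas phase, unless something else is named, and a barrier is counted from the separated molecules. For the level of the geometries, the calculation gives a barrier in electronic energy above the separated molecules at B3LYP-D3(BJ)/def2-SVP in the gas phase that comes to 51.8 kcal/mol.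

The next level keeps the functional and the basis set and leaves out the dispersion term. On the same geometries, this single point yields a barrier in electronic energy above the separated molecules at B3LYP/def2-SVP//B3LYP-D3(BJ)/def2-SVP in the gas phase that comes to 58.4 kcal/mol. As for the dispersion term itself, at B3LYP-D3(BJ)/def2-SVP, in electronic energy, the D3(BJ) dispersion term lowers the barrier, counted from the separated molecules, by 6.7 kcal/mol.

The last level has a different functional and a different basis set. Its single point comes to a barrier in electronic energy above the separated molecules at ωB97M-V/def2-TZVP//B3LYP-D3(BJ)/def2-SVP in the gas phase that comes to 57.3 kcal/mol. As for the shift, set against B3LYP-D3(BJ)/def2-SVP, ωB97M-V/def2-TZVP//B3LYP-D3(BJ)/def2-SVP raises the barrier, counted from the separated molecules, by 5.5 kcal/mol, both in electronic energy in the gas phase.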